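Which bonds have to be made and broken in `CC(C)/[N:8]=[CH:1]/[O:2][c:7]1ccccc1>>CC(C)[N:8]([CH:1]=[O:2])[c:7]1ccccc1`? The step drawn here, read from left to right, is a Chapman rearrangement. Here is your answer: C7-N8 forms and C7-O2 breaks. What is the molecule on the left? It is an imidate, in which C1 carries one hydrogen, a double bond to N8 and a single bond to O2. O2 links C1 to C7, a carbon of the phenyl ring, and N8 carries an isopropyl group. What is the molecule on the right? It is a formamide, and N8 has three carbon partners: C1, C7 and the isopropyl group. O2 is bonded to C1 alone. Where does the ring carbon go? C7 passes from O2 to N8. And what happens between C1 and its two neighbours? C1-N8 drops to a single bond, and O2-C1 rises to a double bond. You have one molecule on each side of the arrow, and neither carries a formal charge. Every barrier is taken from the reactant at its lowest located minimum; every structure stays as optimised in the gas phase; a solvent model changes the energy alone; the level is B3LYP-D3(BJ)/def2-SVP throughout, and the kind of energy is electronic. From the gas phase to a conductor-like polarizable continuum model of toluene this step's barrier goes from 45.5 kcal/mol to 44.0 kcal/mol, a shift of -1.5 kcal/mol with the change of medium. Across the 151 steps counted in this class, the same change of medium shifts the barrier by -1.1 kcal/mol in the median, and by -1.9 kcal/mol to -0.6 kcal/mol in eight of ten; this step is one of the counted; it lies within that span. With a further step of the class in view, the estimate of the barrier in the conductor-like model of toluene is the value in the gas phase less 1.1 kcal/mol, the margin being 0.8 kcal/mol (so far does the span reach from its median); the margin speaks of the shift alone and leaves open whether the continuum model is right; at 0.8 kcal/mol the margin is over half of the median's 1.1 kcal/mol: the rule says which way the barrier shifts rather than how far. Carried out on this step, the rule gives 45.5 kcal/mol less 1.1 kcal/mol, that is 44.4 kcal/mol, and the calculation in the conductor-like model of toluene has 44.0 kcal/mol, and that leaves 0.4 kcal/mol, inside the margin; with nothing taken off the gap would be 1.5 kcal/mol.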